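Which bonds have to be made in `CC(C)[C:5]#[N+:8][O-:9].CS[C:7]#[CH:6]>>CS[c:7]1[o:9][n:8][c:5](C(C)C)[cH:6]1`? Two of them: C5-C6 and O9-C7. C5 is the carbon bearing the isopropyl group in `CC(C)[C:5]#[N+:8][O-:9]`, and C6 is the alkyne carbon bearing hydrogen in `[CH:6]#[C:7]SC`. O9 is the oxygen of `CC(C)[C:5]#[N+:8][O-:9]`, and C7 is the alkyne carbon bearing the methylthio group. No bond is drawn as breaking. In the product `CS[c:7]1[cH:6][c:5](C(C)C)[n:8][o:9]1`, the atoms C5, N8, O9, C7 and C6 make up a ring of five atoms.

As drawn, from left to right, this step is a 1,3-dipolar cycloaddition of a nitrile oxide to an alkyne.

A barrier for this step is a barrier at some level, so the sceptic begins by asking where the geometry comes from. The saddle point, where the reacting atoms form a ring of five atoms, and the minima on both sides were optimised at B3LYP-D3(BJ)/def2-SVP. Every other level here is a single point on those geometries. Three questions are open. How high is the barrier at the level of the geometry? What do the other two levels give for the same saddle point? By how much does each differ from the first?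

For the energies that follow, unless something else is named, barriers are counted from the separated molecules and given in electronic energy, in the gas phase, at B3LYP-D3(BJ)/def2-SVP. The starting figure from the calculation is a barrier that comes to 7.9 kcal/mol in electronic energy above the separated molecules at B3LYP-D3(BJ)/def2-SVP in the gas phase.

Now the second question. The first of the two yields a barrier that comes to 14.8 kcal/mol in electronic energy above the separated molecules at ωB97M-V/def2-TZVP//B3LYP-D3(BJ)/def2-SVP in the gas phase. The second yields a barrier that comes to 13.1 kcal/mol in electronic energy above the separated molecules at ωB97X-D/def2-SVP//B3LYP-D3(BJ)/def2-SVP in the gas phase.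

What about the two ends of the path? The same three levels have to be asked again, now for the product side. The optimised structures yield a reaction energy that comes to -81.8 kcal/mol in electronic energy between the separate, relaxed molecules of the two sides at B3LYP-D3(BJ)/def2-SVP in the gas phase. The first single point brings a reaction energy that comes to -84.2 kcal/mol in electronic energy between the separate, relaxed molecules of the two sides at ωB97M-V/def2-TZVP//B3LYP-D3(BJ)/def2-SVP in the gas phase. The second brings a reaction energy that comes to -87.0 kcal/mol in electronic energy between the separate, relaxed molecules of the two sides at ωB97X-D/def2-SVP//B3LYP-D3(BJ)/def2-SVP in the gas phase.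

That leaves the third question, which concerns the saddle point alone and takes the levels in the same order. In the first case, going from B3LYP-D3(BJ)/def2-SVP to ωB97M-V/def2-TZVP//B3LYP-D3(BJ)/def2-SVP, in electronic energy in the gas phase, raises the barrier, counted from the separated molecules, by 6.9 kcal/mol. In the second case, going from B3LYP-D3(BJ)/def2-SVP to ωB97X-D/def2-SVP//B3LYP-D3(BJ)/def2-SVP, in electronic energy in the gas phase, raises the barrier, counted from the separated molecules, by 5.2 kcal/mol.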